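`O=C[C@@H]1[NH:9][CH2:8]1`

Let us start with the bonds. C8-H8 breaks and N9-H8 forms, and that is the whole list of changes. We draw the reactant, `O=C[C@@H]1[NH:9][CH2:8]1`: a three-membered ring of two carbons and one nitrogen, with an aldehyde group on the stereocentre. C8 is the other ring carbon, a methylene, and N9 is its direct neighbour in the ring, carrying one hydrogen of its own. H8 leaves C8 and lands on the atom next door.

Now the product, `O=C[C@@H]1[NH2+:9][CH-:8]1`. The ring is still there and the aldehyde group is untouched. N9 now bears two hydrogens and a formal positive charge, while C8 keeps one hydrogen and takes a formal negative charge. The two charges stand on adjacent ring atoms, and the molecule as a whole stays neutral.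

What we want from this step is a height, and a height always belongs to some level of theory. The saddle point and the minima on both sides of it were optimised once; any other level enters as a single point on those structures. Let us fix the convention for the whiteboard: the level is B3LYP-D3(BJ)/def2-SVP in the gas phase and the energies are given in electronic energy, unless something else is named; a barrier is counted from the minimum at the reactant end of the path.

That leaves us with questions. How high does H8 have to go between C8 and N9? What does the number become when the same structures are handed to another level? And what is the price of arriving at the charge-separated product?

We take the shift before the heights, and we begin with the level whose name stands closest to that of the geometry: set against B3LYP-D3(BJ)/def2-SVP, B3LYP/def2-SVP//B3LYP-D3(BJ)/def2-SVP moves the barrier, counted from the minimum at the reactant end of the path, by 0.3 kcal/mol, which counts as about the same, both in electronic energy in the gas phase.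

With that on the board we write the heights themselves, the geometry's own level leading: the barrier in electronic energy above the minimum at the reactant end of the path in the gas phase, always with the saddle point and the minima on both sides as optimised at B3LYP-D3(BJ)/def2-SVP, comes to 69.5 kcal/mol at B3LYP-D3(BJ)/def2-SVP, 69.8 kcal/mol at B3LYP/def2-SVP and 68.5 kcal/mol at ωB97M-V/def2-TZVP.

Then the two ends of the path. For the geometry's own level we write down a 51.4 kcal/mol reaction energy in electronic energy between the minima at the two ends of the path at B3LYP-D3(BJ)/def2-SVP in the gas phase. Beside it goes a 51.8 kcal/mol reaction energy in electronic energy between the minima at the two ends of the path at B3LYP/def2-SVP//B3LYP-D3(BJ)/def2-SVP in the gas phase. The remaining entry in that column is a 50.3 kcal/mol reaction energy in electronic energy between the minima at the two ends of the path at ωB97M-V/def2-TZVP//B3LYP-D3(BJ)/def2-SVP in the gas phase.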